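Which numbers can stand as the barrier of this step, and how do they differ from one kind of energy to the next?

The structures of `CC(C)[C:8]#[C:6][CH2:1][O:7][S@:9](=O)c1ccccc1>>CC(C)[C:8](=[C:6]=[CH2:1])[S@@:9](=O)(c1ccccc1)=[O:7]` show an isopropyl group on C8, at one end of the triple bond C8-C6. C6 carries the methylene carbon C1, C1 carries O7, and O7 is bonded to the sulfur S9, which also bears a phenyl group and a further oxygen. On the right, S9 sits on C8 beside the isopropyl group, and C1 is a methylene end. As drawn, from left to right, this step is a [2,3] rearrangement of a propargyl sulfinate to an allenyl sulfone.

Reading the two sides against each other, C1-O7 breaks and a new bond C8-S9 forms. C6-C1 rises to a double bond, and O7-S9 rises to a double bond. C8-C6, a triple bond on the left, is a double bond on the right. At the transition state the reacting atoms form a ring of five atoms.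

How high does this saddle point stand above the reactant? And how does that height change as zero-point energy, enthalpy, free energy, the low modes and the standard state come in, one after the other?

As the convention for what comes, the level is ωB97M-V/def2-TZVP//B3LYP-D3(BJ)/def2-SVP in the gas phase and the energies are given in electronic energy, unless something else is named; a barrier is counted from the reactant at its lowest located minimum. The calculation finds a 31.1 kcal/mol barrier above the reactant at its lowest located minimum, in electronic energy at ωB97M-V/def2-TZVP//B3LYP-D3(BJ)/def2-SVP in the gas phase.

With zero-point energy included, the step has a 29.7 kcal/mol barrier above the reactant at its lowest located minimum, in electronic energy with zero-point energy at ωB97M-V/def2-TZVP//B3LYP-D3(BJ)/def2-SVP in the gas phase. The correction can also be read as a shift on its own. At B3LYP-D3(BJ)/def2-SVP in the gas phase, electronic energy with zero-point energy in place of electronic energy lowers the barrier, counted from the reactant at its lowest located minimum, by 1.4 kcal/mol.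

Enthalpy is the next kind of energy. The enthalpy of activation is the heat content of the saddle point minus that of the reactant, with zero-point and thermal energy included at both ends. For this step the value is a 29.3 kcal/mol barrier above the reactant at its lowest located minimum, in enthalpy at ωB97M-V/def2-TZVP//B3LYP-D3(BJ)/def2-SVP in the gas phase. Taken as a shift, at B3LYP-D3(BJ)/def2-SVP in the gas phase, enthalpy in place of electronic energy lowers the barrier, counted from the reactant at its lowest located minimum, by 1.8 kcal/mol.

Free energy comes next, with every mode treated as harmonic. The step then has a 31.3 kcal/mol barrier above the reactant at its lowest located minimum, in free energy (harmonic, 1 atm) at ωB97M-V/def2-TZVP//B3LYP-D3(BJ)/def2-SVP in the gas phase. As a shift, at B3LYP-D3(BJ)/def2-SVP in the gas phase, free energy (harmonic, 1 atm) in place of electronic energy moves the barrier, counted from the reactant at its lowest located minimum, by 0.2 kcal/mol, which counts as about the same.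

The treatment of the low modes is a further choice inside the free energy. With it the step has a 30.5 kcal/mol barrier above the reactant at its lowest located minimum, in free energy (low modes after Grimme, 1 atm) at ωB97M-V/def2-TZVP//B3LYP-D3(BJ)/def2-SVP in the gas phase. In the same form of a shift, at B3LYP-D3(BJ)/def2-SVP in the gas phase, free energy (low modes after Grimme, 1 atm) in place of electronic energy moves the barrier, counted from the reactant at its lowest located minimum, by 0.6 kcal/mol, which counts as about the same.

The last choice is the standard state. With the other standard state, the harmonic treatment gives a 31.3 kcal/mol barrier above the reactant at its lowest located minimum, in free energy (harmonic, 1 M) at ωB97M-V/def2-TZVP//B3LYP-D3(BJ)/def2-SVP in the gas phase. The treatment of the low modes gives a 30.5 kcal/mol barrier above the reactant at its lowest located minimum, in free energy (low modes after Grimme, 1 M) at ωB97M-V/def2-TZVP//B3LYP-D3(BJ)/def2-SVP in the gas phase.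

Where does the step lead? It ends with a reaction energy of -11.9 kcal/mol between the minima at the two ends of the path, in electronic energy at ωB97M-V/def2-TZVP//B3LYP-D3(BJ)/def2-SVP in the gas phase. The geometry calculation gives a reaction energy of -1.1 kcal/mol between the minima at the two ends of the path, in electronic energy at B3LYP-D3(BJ)/def2-SVP in the gas phase.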